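`O=[C:9]=[CH:5]Cl.FC(F)(F)c1ccc([CH:3]=[O:4])cc1`

Bonds to sort out, by label: C5-C3 forms, C9-O4 forms, C5-C9 drops to a single bond, and C3-O4 drops to a single bond. The whole reaction with its labels, for my own reference: `O=[C:9]=[CH:5]Cl.FC(F)(F)c1ccc([CH:3]=[O:4])cc1>>O=[C:9]1[C@H:5](Cl)[C@H:3](c2ccc(C(F)(F)F)cc2)[O:4]1`.

One partner is `O=[C:9]=[CH:5]Cl`. Reading from the left: a terminal oxygen is double-bonded to C9, and C9 is double-bonded to C5, so C9 carries two double bonds and no hydrogen. C5 is the other end of the chain and bears one chlorine and one hydrogen. The chlorine therefore sits directly on a reacting atom, and C9 has nothing on it besides its oxygen.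

The other partner is `FC(F)(F)c1ccc([CH:3]=[O:4])cc1`, a benzene ring with two groups para to each other. One is the trifluoromethyl group. The other is a formyl group: C3 is attached directly to the ring, carries one hydrogen and is double-bonded to O4. So the benzene ring is the substituent on C3, and the trifluoromethyl group sits on that ring, away from the reacting atoms.

The product is `O=[C:9]1[O:4][C@@H:3](c2ccc(C(F)(F)F)cc2)[C@H:5]1Cl`. Its new ring has four members, three carbons and one oxygen, and it is a cyclic ester. Going round the ring: C9, C5, C3, O4, and back to C9. C9 is now the ester carbonyl carbon and still carries its outer oxygen. C5 still holds its chlorine and hydrogen, with C9 and C3 as ring neighbours. C3 still holds its hydrogen and the benzene ring, on which the trifluoromethyl group stays para. O4 is the ring oxygen between C3 and C9. C5 and C3 are both stereocentres in the product, each drawn with a defined configuration; neither reactant has a stereocentre.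

40 reactions that we have computed ourselves make up a card of this reaction's class: each, as drawn, a [2+2] cycloaddition of a ketene with a carbonyl compound to a beta-lactone, each with a path that joins its two ends; all of them pair a monosubstituted ketene with an aromatic aldehyde. The level is ωB97M-V/def2-TZVP//B3LYP-D3(BJ)/def2-SVP in the gas phase, the energies are electronic, and a barrier counts from the separated molecules. The card's barriers have a median of 19.0 kcal/mol; eight of ten lie between 12.4 kcal/mol and 24.0 kcal/mol. The card's test on itself: each member is left out in turn and given the median of the others; the mean absolute error is 3.7 kcal/mol, and 30% of the estimates lie within two kcal/mol. Made without this reaction, the estimate is 19.1 kcal/mol. Computed for this reaction itself, the barrier is 18.8 kcal/mol. Among the card's barriers this one lies inside the span that holds eight of ten. The estimate came out 0.3 kcal/mol too high, a miss smaller than the card's mean error of 3.7 kcal/mol. At the saddle point, for C5-C3 eight of ten of the card's reactions have 2.45 Å to 2.60 Å, the card estimates 2.55 Å, and the calculation gives 2.48 Å; for C9-O4 eight of ten of the card's reactions have 1.62 Å to 1.78 Å, the card estimates 1.70 Å, and the calculation gives 1.71 Å. The saddle point is early, judged by how far the bond changes have come.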